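Which bonds are made and which are broken in `C[C:5]#[N+:7][CH2-:6].CC(C)/[CH:2]=[CH:1]/[N+](=O)[O-]>>CC(C)[C@@H:2]1[C:5](C)=[N:7][CH2:6][C@H:1]1[N+](=O)[O-]`, and how far does the computed barrier of this step depend on the method of calculation? As drawn, from left to right, this step is a 1,3-dipolar cycloaddition of a nitrile ylide to an alkene.

Two bonds must be made, C5-C2 and C6-C1, and no bond breaks. C2-C1 drops to a single bond. The new bonds join the two ends of the ylide to the two carbons of the alkene.

The ylide has a reacting chain of three atoms: C5, N7 and C6. C5 bears a methyl group and no hydrogen, and a triple bond joins it to N7. N7 carries the formal positive charge. C6 is a methylene end, joined to N7 by a single bond, and it carries the formal negative charge.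

The alkene offers two reacting atoms, C2 and C1, joined by the double bond. C2 bears an isopropyl group and one hydrogen. C1 bears a nitro group and one hydrogen. As drawn, the isopropyl and nitro groups stand on opposite sides of the double bond. The pairing is fixed by the labels: C5, the end with the methyl group, goes to C2, the carbon with the isopropyl group, and C6, the methylene end, goes to C1, the carbon with the nitro group.

The product holds a new five-membered ring of C1, C2, C5, N7 and C6. A double bond joins C5 and N7 in that ring, the formal charges of the ylide are gone, and C1 and C2 are now stereocentres.

Gas phase, electronic energies, barriers from the complex of the two partners; the geometries come from B3LYP-D3(BJ)/def2-SVP. The barriers here count from the complex to which the two molecules first bind: at M06-2X/def2-TZVP it lies 5.8 kcal/mol below them, and from them the barrier would read -2.8 kcal/mol, a negative number. From M06-2X/def2-TZVP to ωB97M-V/def2-TZVP this step's barrier goes from 3.0 kcal/mol to 3.6 kcal/mol: by +0.6 kcal/mol. In its class, 193 steps computed alike, the same change comes to 0.0 kcal/mol in the median and to between -0.3 kcal/mol and +0.5 kcal/mol in eight of ten: this step lies over the upper end of that span. A small median move, 0.0 kcal/mol: what counts on a next step of this class computed alike is the allowance, 0.5 kcal/mol around the barrier at M06-2X/def2-TZVP with the median added: it held in eight of ten or more of these steps. This step's own sum, 3.0 kcal/mol, misses its barrier at ωB97M-V/def2-TZVP by 0.6 kcal/mol: more than the allowance; taken as it is, the barrier at M06-2X/def2-TZVP misses that at ωB97M-V/def2-TZVP by 0.6 kcal/mol; this step is one of the 193 steps counted.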